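`C[N+:4](=[CH2:3])[N-:6]C(=O)C(F)(F)F.CCO[C:5]#[CH:8]`

Change one group on the triple bond, methyl for ethoxy on C5: what at the transition state goes with the barrier? The structures come before any number. The ethoxy member is `C[N+:4](=[CH2:3])[N-:6]C(=O)C(F)(F)F.CCO[C:5]#[CH:8]>>CCO[C:5]1=[CH:8][CH2:3][N:4](C)[N:6]1C(=O)C(F)(F)F`, and the methyl member is `C[N+:4](=[CH2:3])[N-:6]C(=O)C(F)(F)F.C[C:5]#[CH:8]>>C[N:4]1[CH2:3][CH:8]=[C:5](C)[N:6]1C(=O)C(F)(F)F`. Both members start from the same molecule, `[CH2:3]=[N+:4](C)[N-:6]C(=O)C(F)(F)F`, and each closes a five-membered ring. Two bonds form in each, C3-C8 and N6-C5. C3 is a methylene end, N6 carries the trifluoroacetyl group, C8 bears a hydrogen, and C5 bears the group that varies. The change sits directly on an atom that gains a bond.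

What has to be known? Does the barrier differ at all, and by how much? Does anything at the transition state differ with it? An energy needs a convention: unless something else is named, an energy here is an electronic energy at ωB97M-V/def2-TZVP on geometries from B3LYP-D3(BJ)/def2-SVP in the gas phase and a barrier is counted from the separated molecules. In the calculation, from the methyl member to the ethoxy member the barrier in electronic energy above the separated molecules at ωB97M-V/def2-TZVP//B3LYP-D3(BJ)/def2-SVP in the gas phase goes down by 3.9 kcal/mol, from 10.9 kcal/mol to 7.0 kcal/mol.

A height leaves the bonds unseen. The two transition states need one common measure: by bond order is meant the Wiberg bond order in the IAO basis, by charge the IAO charge, at B3LYP-D3(BJ)/def2-SVP. The changed carbon brings N6-C5 into question next, with C3-C8 as its yardstick. Here at the transition state of the ethoxy member, C3-C8 is further along than N6-C5, and at the transition state of the methyl member, C3-C8 is further along than N6-C5. How evenly do the two bonds change, in numbers? The synchronicity at the transition state of the ethoxy member, 0.24, is smaller than that at the transition state of the methyl member, 0.53. And where on the path does each member stand? The optimised structures give that the transition state is early in both members, and the two members are about the same in the mean share of their change in bond order that the two forming bonds have made and the charge on C3, all at the transition state.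

Where does the step end? At the product end, the reaction energy in electronic energy between the separate, relaxed molecules of the two sides at ωB97M-V/def2-TZVP//B3LYP-D3(BJ)/def2-SVP in the gas phase for the ethoxy member, -66.0 kcal/mol, is lower than that for the methyl member, -59.0 kcal/mol. One check remains on the barriers themselves: the barrier in electronic energy above the separated molecules at B3LYP-D3(BJ)/def2-SVP in the gas phase for the ethoxy member, -1.0 kcal/mol, is lower than that for the methyl member, 5.0 kcal/mol.

That leaves the charges on the atoms of the new bonds. What sits on the changed carbon itself? The charge on C5 at the transition state of the ethoxy member, 0.24 e, is more positive than that at the transition state of the methyl member, 0.04 e. And on N6, its partner in the forming bond? The charge on N6 at the transition state of the methyl member, -0.34 e, is more positive than that at the transition state of the ethoxy member, -0.39 e. And on C8, at the other end of the triple bond? The charge on C8 at the transition state of the ethoxy member, -0.30 e, is more negative than that at the transition state of the methyl member, -0.25 e. Does the charge on C8 at the transition state go along with the barrier in this pair?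

In this pair the lower barrier in electronic energy above the separated molecules at ωB97M-V/def2-TZVP//B3LYP-D3(BJ)/def2-SVP in the gas phase goes with the more negative charge on C8 at the transition state.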